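Let us begin with what the forecaster could see, and what it could not. It saw the structures, the bonds that change, the level and the medium, and it saw no number of the calculation. You are in the same seat now, so look at the reaction as drawn: `COC(OC)[CH2:5][C:9](=[O:2])[N-:6][Br:7]>>COC(OC)[CH2:5][N:6]=[C:9]=[O:2].[Br-:7]`.

As drawn, from left to right, this step is a Hofmann rearrangement of an N-haloamide anion to an isocyanate and a halide ion.

Read the left side with care. N6 bears the negative charge and carries Br7. N6 is bonded to the carbonyl carbon C9, and C9 holds the methylene carbon C5. C5 is joined in turn to the carbon with the two methoxy groups. Now read the right side. N6 is bonded to C5 and doubly to C9, C9 is doubly bonded to O2, and bromide stands alone. What must change? C5-N6 forms, C5-C9 breaks, N6-Br7 breaks, and C9-N6 rises to a double bond.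

What would you reason from that alone? The forecaster reasoned that a stretching N6-Br7 would leave an electron-deficient nitrogen and that this nitrogen would pull C5 across from C9. The forecaster judged that the acetal oxygens would reduce the migrating power of C5 only slightly. It reasoned that bromide would be an excellent leaving group and that the isocyanate would be very stable. The forecaster inferred a figure for the barrier from these points. At the saddle point N6-Br7 should be clearly stretched. C5 should sit bridged between C9 and N6, with C5-N6 partly formed. The forecaster reasoned that the breaking bond to bromine and the forming bond to nitrogen would have come about equally far. That should make the transition state a central one.

Now open the calculation, and begin with the bond to nitrogen. The path ends with C5-N6 measuring 1.44 Å at the product end of the path, and the saddle point itself has C5-N6 measuring 2.03 Å at the transition state. The forecast of 2.05 Å for C5-N6 is 0.02 Å longer than the calculated value and counts as a hit.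

What about the bond to bromine? The path opens with N6-Br7 measuring 1.96 Å at the reactant end of the path, and the optimised saddle point shows N6-Br7 measuring 2.63 Å at the transition state. The forecast of 2.45 Å for N6-Br7 is 0.18 Å shorter than the calculated value.

The third bond is the one that C5 leaves. Its story begins with C5-C9 measuring 1.54 Å at the reactant end of the path and reaches C5-C9 measuring 1.74 Å at the transition state.

Lengths are one measure, so how far have the bonds come by another? The bond orders are of Wiberg's kind, in the IAO basis and the charges are IAO charges, at B3LYP-D3(BJ)/ma-def2-SVP (with p functions on hydrogen). The saddle point holds C5-N6 with a bond order of 0.32 at the transition state, C5-C9 with a bond order of 0.55 and N6-Br7 with a bond order of 0.27. The two remaining bonds at C9 carry C9-N6 with a bond order of 1.74 and C9-O2 with a bond order of 1.62. Now turn those orders into progress. C5-N6 stands at 31% of its change in bond order. C5-C9 stands at 41% of its change in bond order. N6-Br7 stands at 70% of its change in bond order. The three forming and breaking bonds have made 48% of their change in bond order on average. The blind forecast that the transition state would be central holds: this is a central transition state.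

Next, set the bonds against each other. At the transition state, N6-Br7 is further along than C5-N6, and at the transition state, N6-Br7 is further along than C5-C9. The lead of N6-Br7 over C5-N6 goes against the forecast that these two bonds would have come about equally far. Along the path C5-N6 lags behind N6-Br7, and along the path the bonds change in one stage.

You can also ask what moves at the top of the path. The saddle point has a single imaginary frequency of 516i cm-1. C5-N6 makes up 30% of the stretching of the three forming and breaking bonds in the imaginary mode. C5-C9 makes up 31% of the stretching of the three forming and breaking bonds in the imaginary mode. N6-Br7 makes up 39% of the stretching of the three forming and breaking bonds in the imaginary mode.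

Where does the charge go? For the departing atom the path runs from a charge of -0.10 e on Br7 at the reactant end of the path to a charge of -0.75 e on Br7 at the transition state. For the atom it departs from, the path runs from a charge of -0.58 e on N6 at the reactant end of the path to a charge of -0.33 e on N6 at the transition state.

That leaves the energies, and you need their terms before any figure. The level is ωB97M-V/def2-TZVP//B3LYP-D3(BJ)/ma-def2-SVP (with p functions on hydrogen) in a conductor-like polarizable continuum model of water and the energies are given in electronic energy, unless something else is named; a barrier is counted from the minimum at the reactant end of the path; the geometries were optimised in that medium too. Over the whole step the calculation gives a -39.5 kcal/mol reaction energy in electronic energy between the minima at the two ends of the path at ωB97M-V/def2-TZVP//B3LYP-D3(BJ)/ma-def2-SVP (with p functions on hydrogen) in a conductor-like polarizable continuum model of water. And how high is the pass? Between the anion and the saddle point stands a barrier of 21.1 kcal/mol in electronic energy above the minimum at the reactant end of the path at ωB97M-V/def2-TZVP//B3LYP-D3(BJ)/ma-def2-SVP (with p functions on hydrogen) in a conductor-like polarizable continuum model of water. The blind forecast of 17.0 kcal/mol for the barrier in electronic energy above the minimum at the reactant end of the path at ωB97M-V/def2-TZVP//B3LYP-D3(BJ)/ma-def2-SVP (with p functions on hydrogen) in a conductor-like polarizable continuum model of water lies 4.1 kcal/mol under the calculated value.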